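The groups on the reacting atoms can be read directly from the reaction as drawn, `N#CC[C:1]#[N+:5][S-:3].CC[C:4](C=O)=[CH2:9]>>CC[C@:4]1(C=O)[S:3][N:5]=[C:1](CC#N)[CH2:9]1`. As drawn, from left to right, this step is a 1,3-dipolar cycloaddition of a nitrile sulfide to an alkene. The left partner, `N#CC[C:1]#[N+:5][S-:3]`, holds the reacting chain C1, N5, S3. A triple bond joins C1 and N5, N5 bears a formal positive charge and S3 a formal negative charge. C1 carries a cyanomethyl group, so a methylene carbon stands next to C1 and the cyano group lies one atom further out. N5 and S3 carry no other group. The right partner, `CC[C:4](C=O)=[CH2:9]`, has its double bond between C4 and C9. C9 is a methylene end with two hydrogens and no other group. C4 holds no hydrogen and carries two groups, an ethyl group and a formyl group. The formyl carbon stands directly on C4, so a single bond separates the carbon-oxygen double bond from the double bond between C4 and C9.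

The product is `CC[C@:4]1(C=O)[S:3][N:5]=[C:1](CC#N)[CH2:9]1`. The two ends of the chain have each become bonded to one alkene carbon. C1-C9 forms between the carbon that bears the cyanomethyl group and the methylene end. S3-C4 forms between the sulfur and the carbon that bears the ethyl and formyl groups. C9-C4 drops to a single bond. C1-N5, a triple bond in the left partner, is drawn as a double bond in the product. The nitrogen-sulfur bond is drawn single on both sides, and no bond breaks as drawn. The product contains a five-membered ring, which runs through C1, N5, S3, C4 and C9, with nitrogen and sulfur as neighbours. The formal charges of the left partner are gone from it. The cyanomethyl group remains on C1, now a ring carbon, and its cyano group is drawn unchanged. The ethyl and formyl groups remain on C4, and the carbon-oxygen double bond is likewise drawn unchanged. C4 now has four different neighbours, the ethyl carbon, the formyl carbon, S3 and C9, and the product is drawn with one configuration at this stereocentre. At B3LYP-D3(BJ)/def2-SVP in the gas phase: electronic energies, counted from the complex of the two partners; a bond's progress is the share made of its change in Wiberg bond order between the path's two ends. The barrier comes to 8.6 kcal/mol, the reaction energy to -40.2 kcal/mol. The saddle point has C1-C9 at 2.27 Å (bond order 0.24) and S3-C4 at 2.99 Å (bond order 0.13). There the two forming bonds have come 20% of their way on the mean; in its class, 410 steps computed alike, the median is 27% and eight of ten lie between 22% and 32%: this step lies under the lower end of that span. Of these steps the half with a reaction energy of -33.6 kcal/mol or under has its saddle points at a median of 26%, the other half at 29%: in this class the bonds have come less far at the saddle points of the more downhill steps; this step is of the more downhill half. Three classes computed alike, in the order of their median reaction energies, each with that median and with the median of how far the bonds have come at its saddle points: this step's own class, 410 steps: -33.6 kcal/mol, 27%; 342 steps of the kind a [2+2] cycloaddition of a ketene with a carbonyl compound to a beta-lactone: -30.7 kcal/mol, 34%; 409 steps of the kind a retro-hetero-Diels-Alder loss of carbon dioxide from a 3,6-dihydro-2-pyranone to a diene: -0.4 kcal/mol, 53%. Within 5 points of the median of this step's class: there lie eight of ten or more of its steps, and so much a next step of the class has to allow for; less far the more downhill that next step is. On the same geometries the more reliable ωB97M-V/def2-TZVP gives this step a reaction energy of -50.2 kcal/mol. At ωB97M-V/def2-TZVP the median reaction energy for this step's class would be about -44 kcal/mol in place of -33.6 kcal/mol.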